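The forecaster thought at once of a methyl shift with ring closure and a proton hand-off, all inside one cyclic arrangement and with nothing to help it along. Let us put the structures on the board and then retell that reasoning.

We start from `CC(=O)C(C)(C)CO` and we want to arrive at `CC(C)(O)C1(C)CO1`. With labels the step is `C[C:2](=[O:7])[C:1](C)(C[OH:4])[CH3:3]>>C[C:2]([OH:7])([CH3:3])[C:1]1(C)C[O:4]1`. C1 is the quaternary carbon, C2 is the carbonyl carbon next to it, and C3 is one of the methyl groups on C1. O4 is the hydroxyl oxygen, which carries H4, and O7 is the carbonyl oxygen. The bond C1-C3 breaks and the bond C2-C3 forms, which moves the methyl group to the neighbouring carbon. The bond C1-O4 forms, and in the product a ring of three atoms stands there. The bond O4-H4 breaks and the bond O7-H4 forms, which moves the proton from one oxygen to the other.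

Now the reasoning. The forecaster reasoned that a neutral molecule without acid or base would have to rearrange all its charge within one cyclic structure. It reasoned that a saturated methyl group should tolerate bridging two carbons poorly. The forecaster argued that the oxygen would have to attack a fully substituted carbon while that carbon gives up its methyl group. It thought that the ring would be badly shaped for a straight hand-off of the proton. From all this the forecaster expected a very high barrier. The forecaster pictured the migrating carbon roughly midway between its two partners, so that the new bond to C2 should still be long. It expected the proton to be on its way to the carbonyl oxygen, so that the new bond to that oxygen should be fairly short. The forecaster assumed that the product would lie above the reactant, and it concluded that the transition state should look like the product.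

We turn to the calculation, geometry before energy. At the saddle point the reacting atoms form a ring of six atoms. We take the migrating methyl group as our starting point. The optimised structure has C1-C3 at 2.26 Å at the transition state, against C1-C3 at 1.54 Å at the reactant end of the path. On the other side of the methyl group we find C2-C3 at 1.64 Å at the transition state. The forecast of 2.10 Å for C2-C3 is 0.46 Å longer than the calculated value.

Next the proton. The saddle point shows O4-H4 at 1.07 Å and O7-H4 at 1.45 Å. On that oxygen-hydrogen distance, the forecast of 1.20 Å for O7-H4 is 0.25 Å shorter than the calculated value. The closing ring bond remains, and here we read C1-O4 at 2.16 Å.

How far has each bond come? For that we need a convention: charges are IAO charges and bond orders are Wiberg bond orders in the IAO basis, at B3LYP-D3(BJ)/def2-SVP. For the methyl shift, C1-C3 has covered 81% of the way to its product bond order at the transition state, and C2-C3 has covered 77% of the way to its product bond order. For the proton, O4-H4 has covered 27% of the way to its product bond order, and O7-H4 has covered 28% of the way to its product bond order. For the ring closure, C1-O4 has covered 21% of the way to its product bond order. Over the whole set, the several forming and breaking bonds have made 47% of their change in bond order on average. As for where the saddle point lies on the way, the blind forecast that the transition state would be late does not hold: this is a central transition state.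

What is left is the height of the climb. A word on the energies: the level is ωB97M-V/def2-TZVP//B3LYP-D3(BJ)/def2-SVP in the gas phase and the energies are given in electronic energy, unless something else is named; a barrier is counted from the minimum at the reactant end of the path. For this step the calculation gives a barrier in electronic energy above the minimum at the reactant end of the path at ωB97M-V/def2-TZVP//B3LYP-D3(BJ)/def2-SVP in the gas phase that comes to 73.8 kcal/mol. The blind forecast of 65.0 kcal/mol for the barrier in electronic energy above the minimum at the reactant end of the path at ωB97M-V/def2-TZVP//B3LYP-D3(BJ)/def2-SVP in the gas phase lies 8.8 kcal/mol under the calculated value.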